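In `C[C:5](C)=[CH2:8].N#C[CH:4](N)[NH2:7]>>[H]/[N:7]=[C:4](/N)C#N.C[CH:5](C)[CH3:8]`, the reacting carbon C4 of diaminoacetonitrile bears a cyano group, an amino group that stays out of the change, the reacting nitrogen N7 and the hydrogen H4, while the reacting alkene carbons of isobutene are C5, which carries two methyl groups, and C8, a methylene end. The bonds that change in this step: two carbon-hydrogen bonds form, a carbon-hydrogen bond breaks, a hydrogen-nitrogen bond breaks, a carbon-nitrogen single bond becomes a double bond and a carbon-carbon double bond becomes a single bond; the members of its class, steps that start from two molecules, drawn from a public data set and recomputed here, share this pattern. For the class it counts which bonds change and which of them share an atom, nothing else in the molecules; no member has more than 10 non-hydrogen atoms. Isobutene brings no hydrogen to the reacting atoms from its own side: both hydrogens that change their place come from diaminoacetonitrile, from neighbouring atoms of it. N7 carries H7 and one further hydrogen. H4 passes from C4 to C5: C5-H4 forms and H4-C4 breaks. H7 passes from N7 to C8: C8-H7 forms and H7-N7 breaks. At the saddle point the six reacting atoms C4, H4, C5, C8, H7 and N7 form a ring. C4-N7 rises to a double bond, and C5-C8 drops to a single bond. One product is an amidine, in which C4 bears the cyano group and the amino group and the imine nitrogen N7 bears one hydrogen; the other is isobutane, in which C5 bears the former H4 and C8 is a new methyl group. Electronic energies in the gas phase, barriers from the separated molecules; both levels on geometries from B3LYP-D3(BJ)/def2-SVP. -7.0 kcal/mol: by so much this step's barrier moves from B3LYP/def2-SVP, 36.9 kcal/mol, to B3LYP-D3(BJ)/def2-SVP, 29.9 kcal/mol. Over 62 steps of the class, computed alike, that change has a median of -5.6 kcal/mol; its middle eight tenths run from -6.9 kcal/mol to -4.6 kcal/mol: this step lies under the lower end of that span. To estimate the barrier at B3LYP-D3(BJ)/def2-SVP of a next step computed alike, take its barrier at B3LYP/def2-SVP, add the median of the class and keep 1.3 kcal/mol as allowance; eight of ten or more of the counted steps lay inside. With nothing added this step's barriers at B3LYP/def2-SVP and at B3LYP-D3(BJ)/def2-SVP lie 7.0 kcal/mol apart; adding the median gives 31.3 kcal/mol and leaves 1.4 kcal/mol: outside the allowance. The 62 steps counted include this step.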